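What barrier does this step have in two kinds of calculation on one set of geometries, where does it stand among the steps of its class, and what allowance does that give for a next step? In `Fc1ccc([C:1]#[N+:9][O-:7])cc1.C/[CH:2]=[CH:3]/C=O>>C[C@H:2]1[O:7][N:9]=[C:1](c2ccc(F)cc2)[C@@H:3]1C=O`, a para-fluorophenyl ring sits on C1 of the first reactant, while a methyl group sits on C2 and a formyl group on C3 of the second. The step drawn here, read from left to right, is a 1,3-dipolar cycloaddition of a nitrile oxide to an alkene.

The nitrile oxide is drawn as a chain of three atoms: C1 is joined by a triple bond to N9, which bears a formal positive charge, and N9 is joined by a single bond to O7, which bears a formal negative charge. In the alkene, C2 and C3 share a double bond drawn trans, and each of them bears one hydrogen. The two ends of the chain meet the two alkene carbons in one way as drawn: C1 bonds to C3, the carbon with the formyl group, and O7 bonds to C2, the carbon with the methyl group. Two bonds form, C1-C3 and O7-C2. C3-C2 drops to a single bond. C1-N9, a triple bond in the reactant, is a double bond in the product.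

New in the product is a five-membered ring of O7, N9, C1, C3 and C2, in which the formal charges on N9 and O7 are gone. C2 and C3 are now stereocentres, with C2 bearing O7 and the methyl group, and C3 bearing C1 and the formyl group.

Both barriers are electronic energies in the gas phase, counted from the separated molecules, on geometries from B3LYP-D3(BJ)/def2-SVP. 5.4 kcal/mol at B3LYP-D3(BJ)/def2-SVP, 9.2 kcal/mol at B3LYP-D3(BJ)/def2-TZVP: this step's barrier moves by +3.8 kcal/mol between the two. Of its class 1,453 steps are computed alike: for them that move has a median of +2.9 kcal/mol, and eight of ten lie between +2.1 kcal/mol and +4.0 kcal/mol: this step lies inside that span. Add the class's median to a barrier at B3LYP-D3(BJ)/def2-SVP: in eight of ten or more of these steps the sum lay within 1.1 kcal/mol of the barrier at B3LYP-D3(BJ)/def2-TZVP; on a next step of the class allow for as much. For this step the sum is 8.3 kcal/mol and the barrier at B3LYP-D3(BJ)/def2-TZVP 9.2 kcal/mol: 0.9 kcal/mol apart, within the allowance.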